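`C[c:5]1[n:4][cH:2][cH:8][n:11][n:7]1.CS[CH:6]=[CH2:9]`

The bonds to be made, C5-C6 and C8-C9, join the two molecules of the reaction `C[c:5]1[n:4][cH:2][cH:8][n:11][n:7]1.CS[CH:6]=[CH2:9]>>CS[C@@H:6]1[C@:5]2(C)[N:4]=[CH:2][C@@H:8]([N:11]=[N:7]2)[CH2:9]1`. As drawn, from left to right, this step is a Diels-Alder reaction of an azine with an alkene. The azine `C[c:5]1[n:4][cH:2][cH:8][n:11][n:7]1` is a triazine, a six-membered ring that runs C5, N4, C2, C8, N11, N7 and back to C5. Its three nitrogen atoms are N4, N7 and N11, with N7 and N11 adjacent. C5 lies between N4 and N7 and carries a methyl group, whereas C2 and C8 each carry a hydrogen. Two ring atoms separate C5 from C8 along either path round the ring. The alkene `[CH2:9]=[CH:6]SC` is methyl vinyl sulfide: C6 carries the methylthio group and one hydrogen, and C9 is the methylene end. The sulfur-bearing carbon C6 bonds to C5, and the methylene end C9 bonds to C8. No bond breaks outright; seven bonds change their order. In the ring, C5-N7, N11-C8, C5-N4 and C2-C8 each drop to a single bond, and N7-N11 and N4-C2 each rise to a double bond. In the alkene, C6-C9 drops to a single bond. The product `CS[C@H:6]1[CH2:9][C@H:8]2[CH:2]=[N:4][C@:5]1(C)[N:7]=[N:11]2` is a bicyclic system with C5 and C8 as bridgeheads, linked by three two-atom bridges: N4 and C2, N7 and N11, C6 and C9. C5 now bears its methyl group, N4, N7 and C6; C8 bears its hydrogen, C2, N11 and C9. C6 bears the methylthio group and a hydrogen, and C9 bears two hydrogens. B3LYP-D3(BJ)/def2-SVP, gas phase, for energies, geometries and harmonic frequencies alike; in this class two molecules meet at the saddle point, and both barriers count from the separated molecules. Zero-point energy is what a molecule's vibrations keep at absolute zero; a barrier takes in its change from starting point to saddle point. A correction of +1.6 kcal/mol leads from 17.7 kcal/mol in electronic energy to 19.3 kcal/mol with zero-point energy. Over 223 counted reactions of the class: a median of +1.8 kcal/mol, +1.5 kcal/mol to +2.1 kcal/mol for four in five. Adding 1.8 kcal/mol to the electronic barrier of each of these reactions gave the one with zero-point energy to within 0.3 kcal/mol in at least four cases in five: the margin to keep. For this reaction the sum is 19.5 kcal/mol, the computed barrier 19.3 kcal/mol: a gap of 0.2 kcal/mol, inside the margin.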